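In `Brc1ccc([N+:4]([CH-:3][CH:7]=[CH2:1])=[CH2:8])cc1>>Brc1ccc([N:4]2[CH:3]=[CH:7][CH2:1][CH2:8]2)cc1` the one bond to be made is C8-C1, which forms between the two ends of an open chain of five atoms, running C8, N4, C3, C7, C1, and no bond is drawn as breaking. The other changes lie along that chain: N4-C8 drops to a single bond, C7-C1 drops to a single bond, and C3-C7 rises to a double bond. The starting molecule is neutral overall and is drawn with separated formal charges, the positive one on N4 and the negative one on C3. N4 is bonded to three carbons: the methylene carbon C8 by a double bond, C3 by a single bond, and a phenyl ring that bears a bromine atom para to nitrogen. C3 carries one hydrogen and a vinyl group, in which C7 is the inner carbon and C1 the methylene terminus. The product carries no formal charges and contains a new five-membered ring of one nitrogen and four carbons. In that ring C8 and C1 are both methylene carbons, and C3 and C7 each bear one hydrogen.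

We have computed 35 reactions of this reaction's class ourselves and counted them into a card (a summary in numbers, counted over reactions of one class); as drawn, each of them is a 1,5-electrocyclisation of a C-vinyl azomethine ylide; without exception they start from an azomethine ylide with a CH2 end, a vinyl group as the only group on its other carbon and a carbon group other than methyl on nitrogen. The level is ωB97M-V/def2-TZVP//B3LYP-D3(BJ)/def2-SVP in the gas phase, the energies are electronic, and a barrier counts from the minimum at the reactant end of the path. 8.1 kcal/mol is the card's median barrier, and 7.6 kcal/mol to 9.4 kcal/mol holds eight of ten of its barriers. The card checks itself: one member is left out and estimated by the median of the rest, and so each in turn; the mean miss is 0.8 kcal/mol, and 89% of the members are met within two kcal/mol. The estimate for this reaction is 8.1 kcal/mol: the median of the members beside it. For this reaction the calculation gives a barrier of 8.0 kcal/mol. Held against the range that eight in ten of the card's barriers fill, this barrier lies inside it. Estimate and calculation lie 0.1 kcal/mol apart, the estimate too high; on the mean the card errs by 0.8 kcal/mol, so this miss is the smaller. At the saddle point, C8-C1 spans 2.46 Å to 2.52 Å over the card's middle eight tenths, is estimated at 2.49 Å and calculated at 2.49 Å.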